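`CC(C)[S@@:5](=O)[O:3][C:8](C)(C)[C:2]#[CH:4]>>CC(C)[S@:5](=O)([CH:4]=[C:2]=[C:8](C)C)=[O:3]`

`C[C:8](C)([C:2]#[CH:4])[O:3][S@@:5](=O)C(F)(F)F>>C[C:8](C)=[C:2]=[CH:4][S@:5](=O)(C(F)(F)F)=[O:3]`

As drawn, from left to right, either reaction is a [2,3] rearrangement of a propargyl sulfinate to an allenyl sulfone.

One group on sulfur is swapped between these two substrates: the isopropyl member has an isopropyl group on S5, and the trifluoromethyl member has a trifluoromethyl group there. The rest of the two starting molecules is drawn alike. Each is a propargyl sulfinate: O3 links S5 to C8, S5 also carries a second oxygen, and C8 bears two methyl groups and the alkyne, with C2 attached to C8 and a hydrogen on the terminal carbon C4. In both reactions one bond forms and one breaks: C4-S5 forms, tying the alkyne end to sulfur, and C8-O3 breaks, parting O3 from the carbon with the two methyl groups. Along the way C4-C2 drops to a double bond, C2-C8 rises to a double bond and O3-S5 rises to a double bond. At the transition state the reacting atoms S5, O3, C8, C2 and C4 form a ring of five atoms. The changed group sits directly on S5, an atom that gains a bond, and stays attached to it throughout. Each product is an allenyl sulfone: C4, C2 and C8 make up the allene, and S5 carries two oxygens, C4 and the changed group.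

The energies at both levels rest on the geometries optimised at B3LYP-D3(BJ)/def2-SVP; the two barriers have one kind of zero: the reactant at its lowest located minimum; all barriers here are electronic energies in the gas phase; no lower barrier is named where the two lie within 1.0 kcal/mol.

At B3LYP-D3(BJ)/def2-SVP the barrier is 30.3 kcal/mol for the isopropyl member and 29.1 kcal/mol for the trifluoromethyl member; the gap is 1.2 kcal/mol, and the lower barrier is the trifluoromethyl member's.

The isopropyl member's barrier stands at 23.6 kcal/mol and the trifluoromethyl member's at 22.6 kcal/mol at B3LYP-D3(BJ)/def2-TZVP; the gap, 1.0 kcal/mol, is too close to call.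

Going from B3LYP-D3(BJ)/def2-SVP to B3LYP-D3(BJ)/def2-TZVP, the barrier of the isopropyl member moves by -6.7 kcal/mol, that of the trifluoromethyl member by -6.5 kcal/mol: the gap (the trifluoromethyl member's barrier less the isopropyl member's) goes from -1.2 kcal/mol to -1.0 kcal/mol and so moves by 0.2 kcal/mol.

Taking the counted pairs of the class together, 39 pairs of 33 reactions, a single barrier moves by a median of 6.1 kcal/mol, the gap of a pair by a median of 0.4 kcal/mol, signs left aside; eight of ten gaps keep within 1.0 kcal/mol; among the 13 pairs with a called gap at B3LYP-D3(BJ)/def2-SVP the order is the same at B3LYP-D3(BJ)/def2-TZVP for 7, the other way round for none and too close to call for 6; the count holds this pair too.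

If a further pair of this class is in question, the gap at B3LYP-D3(BJ)/def2-SVP carries over to B3LYP-D3(BJ)/def2-TZVP as it is, within 1.0 kcal/mol in eight cases of ten; a barrier by itself moves by 6.1 kcal/mol in the median, at least twice as far as a gap (0.4 kcal/mol); the 1.0 kcal/mol comes from the spread of the gaps' moves and holds nothing of the error of either level.

With 0.2 kcal/mol, the move of this pair's gap lies within the 1.0 kcal/mol that eight of ten keep; and the order that is called at B3LYP-D3(BJ)/def2-SVP cannot be called at B3LYP-D3(BJ)/def2-TZVP.

How often such an estimate holds was counted on some computed cases of the class; for further cases it may hold less often.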